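`O=C(c1ccc(-[c:8]2[n:3][s:5][c:2](=O)[o:6]2)cc1)C(F)(F)F`

On the ring carbon C8 of the reactant sits a benzene ring, and at the position para to C8 that benzene ring carries a trifluoroacetyl group; the ring carbon C2, joined to C8 through O6, bears an exocyclic carbonyl oxygen, while N3, S5 and O6 bear no substituent. The reaction as drawn is `O=C(c1ccc(-[c:8]2[n:3][s:5][c:2](=O)[o:6]2)cc1)C(F)(F)F>>O=C(c1ccc([C:8]#[N+:3][S-:5])cc1)C(F)(F)F.O=[C:2]=[O:6]`. As drawn, from left to right, this step is a loss of carbon dioxide from a 1,3,4-oxathiazol-2-one to a nitrile sulfide.

The five atoms of the heterocycle run C8, N3, S5, C2, O6 and close back on C8, so O6 stands between the two carbons and S5 is joined to N3 on one side and to C2 on the other. C2 thus carries S5, O6 and its carbonyl oxygen, and C8 carries N3, O6 and a carbon of the benzene ring. Two bonds break in this step: C8-O6 and S5-C2. Both are bonds of the ring, and with both gone the ring is open and the atoms form two separate molecules, one holding C8, N3 and S5, the other C2, O6 and the carbonyl oxygen. In the product the C8-N3 bond is drawn as a triple bond; N3 carries a formal positive charge, and S5, now terminal and bonded to N3 alone, carries a formal negative charge. The C2-O6 bond is drawn as a double bond in carbon dioxide, where C2 bears two oxygens and no sulfur. The benzene ring and the trifluoroacetyl group are drawn unchanged on both sides of the arrow.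

On geometries from B3LYP-D3(BJ)/def2-SVP throughout: electronic energies in the gas phase, with barriers from the reactant at its lowest located minimum. From B3LYP/def2-SVP to B3LYP-D3(BJ)/def2-SVP this step's barrier goes from 35.0 kcal/mol to 34.8 kcal/mol: by -0.2 kcal/mol. The 170 steps of its class computed alike show -0.2 kcal/mol in the median for that change, eight of ten between -0.4 kcal/mol and -0.1 kcal/mol: this step lies inside that span. A small median move, -0.2 kcal/mol: what counts on a next step of this class computed alike is the allowance, 0.2 kcal/mol around the barrier at B3LYP/def2-SVP with the median added: it held in eight of ten or more of these steps. For this step too the sum came within the allowance: 34.8 kcal/mol, 0.0 kcal/mol from its barrier at B3LYP-D3(BJ)/def2-SVP; taken as it is, the barrier at B3LYP/def2-SVP misses that at B3LYP-D3(BJ)/def2-SVP by 0.2 kcal/mol; this step is itself among the 170 steps counted. This step's barrier is better taken from ωB97M-V/def2-TZVP, which on the same geometries gives 43.2 kcal/mol.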